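`C/[C:4](=[CH:2]/[C:9](C1CCC1)=[O:5])[O:8][CH:6]=O`

What is "the barrier" of this step, and how does its value depend on the kind of energy and on the starting point of the count? The bond to be made is O5-C6 and the bond to be broken is O8-C6, in the reaction `C/[C:4](=[CH:2]/[C:9](C1CCC1)=[O:5])[O:8][CH:6]=O>>C[C:4](/[CH:2]=[C:9](/C1CCC1)[O:5][CH:6]=O)=[O:8]`. C6 passes from O8 to O5. In the same step, C9-C2 rises to a double bond and C4-O8 rises to a double bond, while O5-C9 drops to a single bond and C2-C4 drops to a single bond. The methyl group and the four-membered carbon ring stand outside these changes. As drawn, from left to right, this step is a 1,5-shift of an acyl group between the two oxygens of an enol ester of a 1,3-dicarbonyl compound.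

Three questions are open. How high is the saddle point? What becomes of that value as one kind of energy gives way to the next? From which minimum does the count start?

For the numbers, the level is ωB97M-V/def2-TZVP//B3LYP-D3(BJ)/def2-SVP in the gas phase and the energies are given in electronic energy, unless something else is named; a barrier is counted from the reactant at its lowest located minimum. The calculation assigns the step a barrier of 11.7 kcal/mol in electronic energy above the reactant at its lowest located minimum at ωB97M-V/def2-TZVP//B3LYP-D3(BJ)/def2-SVP in the gas phase.

Zero-point energy is the next term to include, and the step then has a barrier of 11.6 kcal/mol in electronic energy with zero-point energy above the reactant at its lowest located minimum at ωB97M-V/def2-TZVP//B3LYP-D3(BJ)/def2-SVP in the gas phase. On the geometry level, going from electronic energy to electronic energy with zero-point energy at B3LYP-D3(BJ)/def2-SVP in the gas phase moves the barrier, counted from the reactant at its lowest located minimum, by 0.1 kcal/mol, which counts as about the same.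

The enthalpy of activation is the enthalpy of the transition state minus the enthalpy of the reactant, each including zero-point and thermal energy.

For this quantity the step has a barrier of 11.0 kcal/mol in enthalpy above the reactant at its lowest located minimum at ωB97M-V/def2-TZVP//B3LYP-D3(BJ)/def2-SVP in the gas phase. Likewise, going from electronic energy to enthalpy at B3LYP-D3(BJ)/def2-SVP in the gas phase moves the barrier, counted from the reactant at its lowest located minimum, by 0.7 kcal/mol, which counts as about the same.

Free energy comes next, and the harmonic treatment gives a barrier of 12.7 kcal/mol in free energy (harmonic, 1 atm) above the reactant at its lowest located minimum at ωB97M-V/def2-TZVP//B3LYP-D3(BJ)/def2-SVP in the gas phase. Here, going from electronic energy to free energy (harmonic, 1 atm) at B3LYP-D3(BJ)/def2-SVP in the gas phase raises the barrier, counted from the reactant at its lowest located minimum, by 1.1 kcal/mol. A change of standard state gives a barrier of 12.7 kcal/mol in free energy (harmonic, 1 M) above the reactant at its lowest located minimum at ωB97M-V/def2-TZVP//B3LYP-D3(BJ)/def2-SVP in the gas phase.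

The treatment of the low modes is the remaining choice. With the low modes after Grimme, the step has a barrier of 12.4 kcal/mol in free energy (low modes after Grimme, 1 atm) above the reactant at its lowest located minimum at ωB97M-V/def2-TZVP//B3LYP-D3(BJ)/def2-SVP in the gas phase. For this treatment, going from electronic energy to free energy (low modes after Grimme, 1 atm) at B3LYP-D3(BJ)/def2-SVP in the gas phase moves the barrier, counted from the reactant at its lowest located minimum, by 0.7 kcal/mol, which counts as about the same. Its counterpart for the other standard state is a barrier of 12.4 kcal/mol in free energy (low modes after Grimme, 1 M) above the reactant at its lowest located minimum at ωB97M-V/def2-TZVP//B3LYP-D3(BJ)/def2-SVP in the gas phase.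

From where is the count made? Every barrier so far starts from the reactant at its lowest located minimum. The minimum at the reactant end of the path is a starting point of its own, and from there the step has a barrier of 11.6 kcal/mol in electronic energy above the minimum at the reactant end of the path at ωB97M-V/def2-TZVP//B3LYP-D3(BJ)/def2-SVP in the gas phase.

Where does the step lead? The path ends with a -0.2 kcal/mol reaction energy in electronic energy between the minima at the two ends of the path at ωB97M-V/def2-TZVP//B3LYP-D3(BJ)/def2-SVP in the gas phase. The reaction also shows a -0.1 kcal/mol reaction energy in electronic energy between the minima at the two ends of the path at B3LYP-D3(BJ)/def2-SVP in the gas phase.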